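`Brc1ccc([S@:4]([S:6][CH3:1])=[O:8])cc1>>[CH2:1]=[S:6].Brc1ccc([S:4][OH:8])cc1`

`c1ccc([S@:4]([S:6][CH3:1])=[O:8])nc1>>[CH2:1]=[S:6].c1ccc([S:4][OH:8])nc1`

One class holds both reactions shown: taken from left to right as drawn, either one is a syn elimination of a thiosulfinate over five centres, giving a thiocarbonyl compound and a sulfenic acid.

The 4-bromophenyl member and the 2-pyridyl member share one reacting core: the methyl carbon C1, which carries H1, is bonded to S6, S6 to S4, and S4 to O8. On the left-hand side of each reaction stands one molecule, the thiosulfinate. On the right-hand side stand two molecules: the thiocarbonyl compound, which holds C1 and S6, and the sulfenic acid, which holds S4, O8 and H1. The new bond is H1-O8. H1-C1 breaks, and S6-S4 breaks. C1-S6, a single bond on the left-hand side, rises to a double bond. The link from S4 to O8 is drawn double on the left-hand side and single on the right-hand side. The one group that is changed is the ring on S4: a 4-bromophenyl group in the 4-bromophenyl member, a 2-pyridyl group in the 2-pyridyl member. It sits directly on S4, an atom whose bonds change, in the thiosulfinate and in the sulfenic acid alike. In the 4-bromophenyl member the bromine stands further off, on the ring carbon opposite the one bonded to S4; in the 2-pyridyl member the ring nitrogen stands next to the carbon bonded to S4.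

Only the level changes; the reaction energies stay electronic and in the gas phase; which member has the lower, that is the more negative, reaction energy is said only for differences above 1.0 kcal/mol; at neither level is a structure relaxed again: reactants and products stand as optimised at B3LYP-D3(BJ)/def2-SVP; both reaction energies are defined alike: the difference between the separate, relaxed molecules of the two sides, with the left-hand side subtracted. At B3LYP-D3(BJ)/def2-SVP the 4-bromophenyl member shows a reaction energy of 20.7 kcal/mol, the 2-pyridyl member one of 16.9 kcal/mol; the difference comes to 3.8 kcal/mol, and the lower value belongs to the 2-pyridyl member. At ωB97M-V/def2-TZVP the reaction energy of the 4-bromophenyl member is 26.1 kcal/mol and that of the 2-pyridyl member 23.0 kcal/mol, so that the 2-pyridyl member lies 3.1 kcal/mol lower. Run the 2-pyridyl member's reaction forwards and the 4-bromophenyl member's backwards, on paper: the energy of that exchange is the 2-pyridyl member's reaction energy less the 4-bromophenyl member's. The shifts from B3LYP-D3(BJ)/def2-SVP to ωB97M-V/def2-TZVP are +5.4 kcal/mol (the 4-bromophenyl member) and +6.1 kcal/mol (the 2-pyridyl member); the difference was -3.8 kcal/mol and becomes -3.1 kcal/mol: a change of 0.7 kcal/mol. The count for this class covers 64 pairs built from 51 reactions: the median shift of a reaction energy is 5.1 kcal/mol in size, the median change of a difference 1.2 kcal/mol; eight in ten differences change by 2.0 kcal/mol or less; ranking is possible at B3LYP-D3(BJ)/def2-SVP for 52 pairs: at ωB97M-V/def2-TZVP the ranking comes out the same in 40, opposite in none, too close to call in 12; that count includes this pair. In the case of one more pair from this class, take the difference at ωB97M-V/def2-TZVP to be its value at B3LYP-D3(BJ)/def2-SVP: within 2.0 kcal/mol of that value eight times out of ten; the lower member stays the lower in 40 of 52 pairs that can be ranked; one reaction energy alone shifts by 5.1 kcal/mol in the median, at least double the 1.2 kcal/mol of a difference; the counts compare one setting with the other and give no verdict on either level. In this pair the difference changes by 0.7 kcal/mol, within the rule's 2.0 kcal/mol; and the 2-pyridyl member keeps the lower reaction energy from B3LYP-D3(BJ)/def2-SVP to ωB97M-V/def2-TZVP.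

How often such an estimate holds was counted on some computed cases of the class; for further cases it may hold less often.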